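`c1ccc(O[C:7]2=[CH:1][CH2:5][CH2:8]2)cc1`

A phenoxy group sits on C7 of the four-membered ring in `c1ccc(O[C:7]2=[CH:1][CH2:5][CH2:8]2)cc1>>c1ccc(O[C:7]([CH:1]=[CH2:5])=[CH2:8])cc1`. The step drawn here, read from left to right, is an electrocyclic ring opening of a cyclobutene.

What does each ring atom carry in the reactant? C7 carries the oxygen of the phenoxy group and no hydrogen. C1, its partner in the ring double bond, carries one hydrogen. C5 and C8 are methylene carbons with two hydrogens each; C5 is joined to C1 and C8 is joined to C7. The phenoxy group stands on one end of the ring double bond, and a methylene carbon, C8, stands right next to it. The phenyl ring hangs on the oxygen and has no further group on it. Neither structure carries a formal charge.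

How many molecules take part? One. Reactant and product are isomers, and no atom enters or leaves.

Which bonds change? All four bonds of the ring do. C8-C5 breaks, and it is the one bond lost. It shares no atom with C7-C1, the ring double bond of the reactant. C7-C1 drops to a single bond. C8-C7 rises to a double bond. C1-C5 rises to a double bond. No hydrogen moves, and the oxygen and the phenyl ring take part in none of these changes.

What is new in the product? The ring is gone. An open chain of four carbons stands in its place, with two double bonds and a methylene group at each end, and the phenoxy group stays on C7, an inner carbon of that chain.

Barriers from the reactant at its lowest located minimum, in electronic energy, in the gas phase, on geometries optimised at B3LYP-D3(BJ)/def2-SVP. -0.4 kcal/mol: by so much this step's barrier moves from M06-2X/def2-TZVP, 38.6 kcal/mol, to ωB97M-V/def2-TZVP, 38.2 kcal/mol. Of its class 208 steps are computed alike: for them that move has a median of +0.3 kcal/mol, and eight of ten lie between 0.0 kcal/mol and +0.9 kcal/mol: this step lies under the lower end of that span. Between M06-2X/def2-TZVP and ωB97M-V/def2-TZVP the class's median move is small, +0.3 kcal/mol: on a next step of this class computed alike it is the allowance that counts: 0.6 kcal/mol around the barrier at M06-2X/def2-TZVP with the median added, as in eight of ten or more of these steps. Held against this step: the sum, 38.9 kcal/mol, lies 0.7 kcal/mol from the barrier at ωB97M-V/def2-TZVP, 38.2 kcal/mol: outside the allowance.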